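`C/[N+:8]([CH2-:1])=[CH:6]/c1ccc(F)cc1.FC(F)(F)[CH:7]=[CH2:9]>>C[N:8]1[CH2:1][C@H:7](C(F)(F)F)[CH2:9][C@@H:6]1c1ccc(F)cc1`

`CC(=O)/[CH:6]=[N+:8](/C)[CH2-:1].FC(F)(F)[CH:7]=[CH2:9]>>CC(=O)[C@H:6]1[N:8](C)[CH2:1][C@@H:7](C(F)(F)F)[CH2:9]1`

The pair shown is made of two reactions of a single class: each time, from left to right as drawn, a 1,3-dipolar cycloaddition of an azomethine ylide to an alkene.

The single change between the two reactions is the group on C6: a 4-fluorophenyl group in the 4-fluorophenyl member, an acetyl group in the acetyl member. The left-hand side of each reaction holds two separate molecules. One is the azomethine ylide, an open chain of C6, N8 and C1: C1 is a methylene end with a formal negative charge, N8 bears a methyl group and a formal positive charge, and a double bond joins N8 to C6. The other is an alkene with a double bond between C7 and C9, a trifluoromethyl group on C7 and a methylene end at C9. The right-hand side holds one uncharged molecule with a saturated five-membered ring of N8, C1, C7, C9 and C6. In both members, two bonds form: C6-C9 and C1-C7. C6-N8 drops to a single bond, and so does C9-C7. No link between two atoms is gone. The formal charges on C1 and N8 are gone, and C6 and C7 are stereocentres on the right-hand side. On both sides, the changed group sits directly on C6, an atom whose bonds change. In the 4-fluorophenyl member, a ring carbon is bonded to C6, and the fluorine stands on the opposite ring position. In the acetyl member, the carbonyl carbon is bonded to C6 and bears the oxygen and a methyl group.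

Reactants and products keep the structures optimised at B3LYP-D3(BJ)/def2-SVP, at whichever level their energy is computed; one definition serves both members: right-hand side less left-hand side, taken between the separate, relaxed molecules of the two sides; reaction energies are ranked with their signs, the more negative being the lower, and not ranked at 1.0 kcal/mol or less apart; only the level changes; the reaction energies stay electronic and in the gas phase.

Taken at B3LYP-D3(BJ)/def2-SVP, the reaction energy is -69.8 kcal/mol in the 4-fluorophenyl member's case and -53.2 kcal/mol in the acetyl member's, so that the 4-fluorophenyl member lies 16.6 kcal/mol lower.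

For the reaction energy at ωB97M-V/def2-TZVP the calculation returns -76.7 kcal/mol for the 4-fluorophenyl member and -58.4 kcal/mol for the acetyl member: the 4-fluorophenyl member is lower in reaction energy by 18.3 kcal/mol.

On paper, the acetyl member's reaction forwards and the 4-fluorophenyl member's backwards add up to an exchange, whose energy is the acetyl member's reaction energy less the 4-fluorophenyl member's.

Putting ωB97M-V/def2-TZVP in place of B3LYP-D3(BJ)/def2-SVP shifts the 4-fluorophenyl member's reaction energy by -6.9 kcal/mol and the acetyl member's by -5.2 kcal/mol; that takes the difference from +16.6 kcal/mol to +18.3 kcal/mol: a change of 1.7 kcal/mol.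

For this class the count runs over 603 pairs, which draw on 487 reactions: 0.8 kcal/mol is the median size of a difference's change, 6.5 kcal/mol that of a reaction energy's shift; in eight pairs out of ten the change is 1.4 kcal/mol or less; a lower member can be named at B3LYP-D3(BJ)/def2-SVP in 488 pairs: at ωB97M-V/def2-TZVP the same member is lower in 442, the other in 2, and the call is too close in 44; the pairs counted for the class include this pair.

For a pair of the class that was not counted, the difference at B3LYP-D3(BJ)/def2-SVP serves as the estimate at ωB97M-V/def2-TZVP, to within 1.4 kcal/mol eight times out of ten; of the 488 ranked pairs the ranking survives in 442; a difference changes by 0.8 kcal/mol in the median, a reaction energy on its own shifts by 6.5 kcal/mol: at least twice as much; whether either level is right in itself, these counts do not say.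

This pair: a change of 1.7 kcal/mol in the difference, outside the 1.4 kcal/mol that covers eight pairs in ten; and the 4-fluorophenyl member keeps the lower reaction energy from B3LYP-D3(BJ)/def2-SVP to ωB97M-V/def2-TZVP.

How often such an estimate holds was counted on some computed cases of the class; for further cases it may hold less often.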